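Which groups sit on or next to the reacting atoms in `[CH2:1]=[N+:6]=[N-:7].C/[N:9]=[CH:8]/CC(F)F>>C[N:9]1[N:7]=[N:6][CH2:1][C@H:8]1CC(F)F`? As drawn, from left to right, this step is a 1,3-dipolar cycloaddition of a diazo compound to an imine.

What does the diazo compound bring? `[CH2:1]=[N+:6]=[N-:7]` is a chain of three heavy atoms. C1 carries two hydrogens and is bonded to N6. N6 stands in the middle of the chain with a formal positive charge. N7 stands at the open end with a formal negative charge and carries no substituent.

What does the imine bring? In `C/[N:9]=[CH:8]/CC(F)F`, N9 carries a methyl group. C8 carries one hydrogen and a methylene group, and this methylene is joined to a carbon that bears two fluorines and one hydrogen. The fluorines therefore sit on the chain attached to C8, and neither reacting atom of the imine bears a fluorine directly.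

Which atoms join? The carbon end of the diazo compound meets the carbon of the imine, and its terminal nitrogen meets the imine nitrogen. Two bonds form, C1-C8 and N7-N9. C1-N6 drops to a single bond, and C8-N9 drops to a single bond. At the saddle point, the reacting atoms C1, N6, N7, N9 and C8 form a ring of five atoms.

What is new in `C[N:9]1[N:7]=[N:6][CH2:1][C@H:8]1CC(F)F`? A five-membered ring has closed, with three nitrogens in a row and two carbons. C1 is now a ring methylene. C8 bears its hydrogen and the fluorinated chain and is drawn as a stereocentre. N9 bears its methyl group and two ring bonds. The formal charges are gone.

Geometries from B3LYP-D3(BJ)/def2-SVP; on them electronic energies in the gas phase, barriers from the separated molecules. At B3LYP-D3(BJ)/def2-SVP this step's barrier is 13.3 kcal/mol, at ωB97M-V/def2-TZVP 17.1 kcal/mol: a move by +3.8 kcal/mol. The class's own record, 54 steps computed alike: a median move of +3.2 kcal/mol, eight of ten from +2.0 kcal/mol to +4.2 kcal/mol: this step lies inside that span. For a next step of this class computed alike: add the class's median to the barrier at B3LYP-D3(BJ)/def2-SVP and allow for 1.2 kcal/mol: in eight of ten or more of these steps the sum lay that near the barrier at ωB97M-V/def2-TZVP. For this step the sum is 16.5 kcal/mol and the barrier at ωB97M-V/def2-TZVP 17.1 kcal/mol: 0.6 kcal/mol apart, within the allowance; without the median added the miss is 3.8 kcal/mol; this step is itself among the 54 steps counted.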